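Bonds to make and break in `c1cncc(C[C:6]#[CH:3])c1.C[S:2][OH:5]>>C[S@@:2](/[CH:3]=[CH:6]/Cc1cccnc1)=[O:5]`: C6-H5 and C3-S2 form, O5-H5 breaks. As drawn, from left to right, this step is a syn addition of a sulfenic acid to an alkyne over five centres, giving the vinyl sulfoxide. The alkyne `[CH:3]#[C:6]Cc1cccnc1` is a pyridine ring with a propargyl side chain on the ring carbon meta to nitrogen: a methylene links the ring to C6, and C6 is triple-bonded to C3, the terminal alkyne carbon, which carries its own hydrogen. The sulfenic acid `C[S:2][OH:5]` is methanesulfenic acid: S2 carries a methyl group and O5, and O5 carries H5. H5 passes from O5 to the internal carbon C6, and S2 ends up on the terminal carbon C3. C6-C3 is drawn double in the product `C[S@:2](=[O:5])/[CH:3]=[CH:6]/Cc1cccnc1`, where C3 bears S2 and its own hydrogen, and C6 bears the former H5 and the methylene. The alkene is drawn E, with S2 and the methylene on opposite sides of C6-C3. The sulfur-oxygen bond is drawn single in the acid and double in the sulfoxide. In the product S2 carries the methyl group, O5 and C3, and it is drawn as a stereocentre of one defined configuration. All barriers rest on electronic energies from B3LYP-D3(BJ)/def2-SVP; a barrier is counted from the separated molecules; the geometries are those optimised in the gas phase, and a solvent model enters by single-point energies on them. This step has a barrier of 9.5 kcal/mol in the gas phase and one of 11.2 kcal/mol in a conductor-like polarizable continuum model of toluene, and the shift is +1.7 kcal/mol. In the class as counted, 338 steps, the same change of medium shifts the barrier by +1.8 kcal/mol in the median, and by +1.4 kcal/mol to +2.1 kcal/mol in eight of ten; this step, itself counted, lies within that span. As for a further step of this class, to get the barrier in the conductor-like model of toluene, add 1.8 kcal/mol to the one in the gas phase; the margin on that is 0.4 kcal/mol, the farthest that the span runs from its median; the margin is on the shift alone, not on how true the continuum model is. On the present step 9.5 kcal/mol plus 1.8 kcal/mol comes out at 11.3 kcal/mol, while the conductor-like model of toluene gives 11.2 kcal/mol, so that 0.1 kcal/mol lies between the two, inside the margin; with nothing added the gap would be 1.7 kcal/mol.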